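`FC(F)(F)[C:8]([O:6][C@H:2](C1CCC1)[CH:4]=[CH2:3])=[NH:9]`

One sigma bond has to be made, N9-C3, and one has to be broken, O6-C2. The step as drawn is `FC(F)(F)[C:8]([O:6][C@H:2](C1CCC1)[CH:4]=[CH2:3])=[NH:9]>>FC(F)(F)[C:8](=[O:6])[NH:9][CH2:3]/[CH:4]=[CH:2]\C1CCC1`. The step drawn here, read from left to right, is a [3,3]-sigmatropic rearrangement of an allylic imidate to an amide (the Overman type).

In the reactant, C8 carries the trifluoromethyl group, is bonded to O6 and is doubly bonded to N9. O6 leads on to C2, a stereocentre that also carries the cyclobutyl ring and the vinyl group C4=C3. The six atoms N9, C8, O6, C2, C4 and C3 thus make an open chain, whose two ends are N9 and C3. Reading across to the product, C8-O6 rises to a double bond and N9-C8 drops to a single bond. In the allyl part, C4-C3 drops to a single bond and C2-C4 rises to a double bond, drawn cis. The cyclobutyl ring and the trifluoromethyl group stay as they are.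

The saddle point and the minima on both sides were optimised at B3LYP-D3(BJ)/def2-SVP in the gas phase, and every other level named here is a single point on those structures. At the saddle point the reacting atoms form a ring of six atoms, in the chair form. How high is the barrier, and what does a change of level do to that number? How much energy separates the two ends of the step? Throughout, unless the sentence names something else, read every energy as electronic energy at B3LYP-D3(BJ)/def2-SVP in the gas phase and every barrier as measured from the reactant at its lowest located minimum.

A change of basis set comes first: from B3LYP-D3(BJ)/def2-SVP to B3LYP-D3(BJ)/6-31G(d)//B3LYP-D3(BJ)/def2-SVP the barrier, counted from the reactant at its lowest located minimum, falls by 2.3 kcal/mol; both barriers are in electronic energy in the gas phase. The next single point keeps that basis set under a second functional: from B3LYP-D3(BJ)/def2-SVP to M06-2X/6-31G(d)//B3LYP-D3(BJ)/def2-SVP the barrier, counted from the reactant at its lowest located minimum, rises by 7.0 kcal/mol; both barriers are in electronic energy in the gas phase. The remaining single point brings a third functional and a third basis set: from B3LYP-D3(BJ)/def2-SVP to ωB97M-V/def2-TZVP//B3LYP-D3(BJ)/def2-SVP the barrier, counted from the reactant at its lowest located minimum, rises by 5.4 kcal/mol; both barriers are in electronic energy in the gas phase.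

Now the barriers themselves. On the optimised structures the step has to cross a 31.2 kcal/mol barrier in electronic energy above the reactant at its lowest located minimum at B3LYP-D3(BJ)/def2-SVP in the gas phase. The first single point gives a 28.9 kcal/mol barrier in electronic energy above the reactant at its lowest located minimum at B3LYP-D3(BJ)/6-31G(d)//B3LYP-D3(BJ)/def2-SVP in the gas phase. Beside it stands a 32.2 kcal/mol barrier in electronic energy above the reactant at its lowest located minimum at B3LYP/6-31G(d)//B3LYP-D3(BJ)/def2-SVP in the gas phase. The second functional yields a 38.2 kcal/mol barrier in electronic energy above the reactant at its lowest located minimum at M06-2X/6-31G(d)//B3LYP-D3(BJ)/def2-SVP in the gas phase. The third level in the series of shifts arrives at a 36.6 kcal/mol barrier in electronic energy above the reactant at its lowest located minimum at ωB97M-V/def2-TZVP//B3LYP-D3(BJ)/def2-SVP in the gas phase.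

Now the two ends of the step, in the same order. The calculation finds a reaction energy that comes to -17.1 kcal/mol in electronic energy between the reactant and the product, each at its lowest located minimum at B3LYP-D3(BJ)/def2-SVP in the gas phase. The first single point has a reaction energy that comes to -16.3 kcal/mol in electronic energy between the reactant and the product, each at its lowest located minimum at B3LYP-D3(BJ)/6-31G(d)//B3LYP-D3(BJ)/def2-SVP in the gas phase. Beside it stands a reaction energy that comes to -14.9 kcal/mol in electronic energy between the reactant and the product, each at its lowest located minimum at B3LYP/6-31G(d)//B3LYP-D3(BJ)/def2-SVP in the gas phase. The second functional yields a reaction energy that comes to -14.3 kcal/mol in electronic energy between the reactant and the product, each at its lowest located minimum at M06-2X/6-31G(d)//B3LYP-D3(BJ)/def2-SVP in the gas phase. The series closes with a reaction energy that comes to -13.5 kcal/mol in electronic energy between the reactant and the product, each at its lowest located minimum at ωB97M-V/def2-TZVP//B3LYP-D3(BJ)/def2-SVP in the gas phase.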